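What could the forecaster see, and what not? It saw the structures, the bonds that change, the level and the medium, and it saw no number of the calculation. The step as drawn is `Fc1ccc(-c2cccc([C:9]3=[CH:3][C:8](=[O:7])[C:5](=[O:2])[O:1]3)c2)cc1>>Fc1ccc(-c2cccc([C:9]([CH:3]=[C:8]=[O:7])=[O:1])c2)cc1.[C-:5]#[O+:2]`.

As drawn, from left to right, this step is a loss of carbon monoxide from a furan-2,3-dione to an alpha-oxoketene.

The ring on the left has five atoms: O1, C5, C8, C3 and C9. C5 carries O2, C8 carries O7, and C9 carries an aryl ring with a fluorophenyl group on it. On the right, O1-C5 breaks and C5-C8 breaks, and C5 leaves with O2 as carbon monoxide. O1-C9 rises to a double bond, C8-C3 rises to a double bond, C5-O2 rises to a triple bond, and C3-C9 drops to a single bond.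

What has to be known? First, which of the two breaking bonds stretches further. The forecaster reasoned that the bond between two adjacent carbonyl carbons would be the weakest sigma bond in the ring. It expected C5-C8 to stretch furthest at the transition state. It expected O1-C5 to lag and to be clearly lengthened all the same. The forecaster thought the lone pairs on O1 could push electron density toward C9 only as C5 released its hold. Second, where the transition state lies on the path. The forecaster reasoned that two sigma bonds would be traded for a triple bond and two pi bonds, and that this balance would place the transition state in the centre. Third, the height of the barrier. The forecaster expected the aryl ring on C9 to lend some help to the forming carbonyl, and it expected that carbonyl to help the forming ketene in turn.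

Now the calculation. The level is ωB97M-V/def2-TZVP//B3LYP-D3(BJ)/def2-SVP in the gas phase and the energies are given in electronic energy, unless something else is named; a barrier is counted from the reactant at its lowest located minimum. What does the whole step cost? The calculation gives a 14.3 kcal/mol reaction energy in electronic energy between the separate, relaxed molecules of the two sides at ωB97M-V/def2-TZVP//B3LYP-D3(BJ)/def2-SVP in the gas phase. And how high is the barrier? The calculation puts the step at a 28.1 kcal/mol barrier in electronic energy above the reactant at its lowest located minimum at ωB97M-V/def2-TZVP//B3LYP-D3(BJ)/def2-SVP in the gas phase. The blind forecast of 30.0 kcal/mol for the barrier in electronic energy above the reactant at its lowest located minimum at ωB97M-V/def2-TZVP//B3LYP-D3(BJ)/def2-SVP in the gas phase was 1.9 kcal/mol too high, which counts as a hit.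

Is the structure at the top a saddle point? It has a single imaginary frequency of 261i cm-1. How far does O1-C5 stretch? The stretch runs from O1-C5 at 1.39 Å at the reactant end of the path to O1-C5 at 2.07 Å at the transition state. The forecast of 1.78 Å for O1-C5 was 0.29 Å too short. What of C5-C8? The path takes it from C5-C8 at 1.56 Å at the reactant end of the path to C5-C8 at 2.08 Å at the transition state. The forecast of 2.05 Å for C5-C8 was 0.03 Å too short, which counts as a hit. Which of the two carries the motion across the saddle point? O1-C5 makes up 35% of the stretching of the two breaking bonds in the imaginary mode, and C5-C8 makes up 65% of the stretching of the two breaking bonds in the imaginary mode.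

Lengths are one measure and bond orders another. Bond orders are Wiberg bond orders in the IAO basis and charges are IAO charges, at B3LYP-D3(BJ)/def2-SVP. The optimised structure has O1-C5 with a bond order of 0.25 at the transition state and C5-C8 with a bond order of 0.36. What of the bonds that stay? The same structure has O1-C9 with a bond order of 1.55, C8-C3 with a bond order of 1.45 and C3-C9 with a bond order of 1.20. What happens to the charge on the departing carbon? The path takes it from C5 with a charge of 0.47 e at the reactant end of the path to C5 with a charge of 0.27 e at the transition state.

How much of the way have the breaking bonds come? O1-C5 has covered 76% of the way to its product bond order, and C5-C8 has covered 59% of the way to its product bond order. The two breaking bonds have made 67% of their change in bond order on average. As for the sequence, along the path O1-C5 changes before C5-C8, and along the path the bonds change in one stage. The forecast that C5-C8 would stretch furthest and O1-C5 would lag does not hold: O1-C5 lengthens more and leads. The blind forecast that the transition state would be central does not hold: the transition state is late.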